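`C[C:8]12N([C:13]1=[CH2:10])[CH:9]2[OH:1]>>C[C:8]1=[C:13]([CH3:10])N1[CH:9]=[O:1]` is the first reaction, and `N[N@H+:7](/[N:14]=[CH:15]\[CH2-:2])[CH3:12]>>N[NH:7]/[N:14]=[CH:15]\[CH2:2][CH3:12]` is the second. Each arrow runs from one drawn molecule to one drawn molecule, and each drawing carries labels on the atoms that take part. The labels of one reaction belong to that reaction alone, and the account below follows them atom by atom.

The first reaction starts from a bicyclic molecule. Two three-membered rings make up its core, and they share one edge, the bond between the nitrogen and C8. One ring closes through C13, the other through C9. C8 carries a methyl group, which plays no labelled part in the change. C13 carries the methylene end C10 through a double bond that stands outside the rings. C9 carries one hydrogen and a hydroxyl group, with O1 as its oxygen and H1 as its hydrogen. The nitrogen is bonded to all three ring carbons.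

Two bonds break in this molecule and one forms. O1-H1 breaks, and the new bond C10-H1 forms, which carries H1 from the oxygen to the methylene end. C8-C9 breaks, and the ring through C9 opens. C9-O1 rises to a double bond, and C9 ends up as the carbon of a formyl group on the nitrogen. C8-C13 rises to a double bond inside the ring that remains. C10-C13 drops to a single bond, and C10 ends up as a methyl group on C13. At the transition state the reacting atoms form a ring of six atoms: H1, O1, C9, C8, C13 and C10. On the right stands one three-membered ring of the nitrogen, C8 and C13, with a methyl group on each carbon and the formyl group on the nitrogen. The hydroxyl group, the methylene end and one of the two rings are gone; a formyl group, a ring double bond and a further methyl group are new.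

Each barrier is counted from the minimum at the reactant end of the path; all stand at ωB97M-V/def2-TZVP on geometries from B3LYP-D3(BJ)/def2-SVP in the gas phase. A frequency calculation at B3LYP-D3(BJ)/def2-SVP gives the zero-point and thermal terms; the temperature is 298.15 K. The barrier of the first reaction, kind by kind, in kcal/mol: 48.2 (electronic energy), 43.7 (with zero-point energy), 43.7 (enthalpy), 43.5 (free energy, harmonic, 1 atm), 43.6 (free energy, low modes after Grimme, 1 M).

The second reaction starts from an open chain of five heavy atoms. They are an amino nitrogen, N7, N14, C15 and C2. N7 holds the amino group, one hydrogen, the methyl group C12 and N14, and the drawing gives it a formal positive charge. N14 and C15 are joined by a double bond on both sides of the arrow, and C2-C15 is drawn single on both sides. C2 is a methylene end with a formal negative charge, and the molecule as a whole is neutral.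

One bond breaks and one forms. C12-N7 breaks, and the new bond C2-C12 forms. The methyl group C12 thereby passes from N7 to C2, and the two formal charges are gone on the right. The right side is a neutral chain: the amino group and one hydrogen on N7, N7 joined to N14, and an ethyl group on C15, made of C2 and C12. Every hydrogen of this molecule stays on the atom that holds it on the left.

From electronic energy to free energy, the second reaction's barrier in kcal/mol reads 43.5 (electronic energy), 40.8 (zero-point energy added), 41.0 (enthalpy), 40.7 (free energy, harmonic, 1 atm), 40.7 (free energy, low modes after Grimme, 1 M).

In each reaction the new bond ends on a terminal carbon that holds two hydrogens on the left: the methylene end of the first reaction, the negatively charged end of the second. In each, the travelling atom leaves a heteroatom, an oxygen in the first reaction and a nitrogen in the second. Each right side holds a double bond from carbon to another element, oxygen in the formyl group and nitrogen in the chain. The differences are plain in the drawings. The first molecule is built on rings and keeps one of them, while the second has none on either side of the arrow. The first molecule is drawn with no formal charge, and the second carries two formal charges on the left. The first reaction breaks two bonds and forms one, and the second breaks one and forms one.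

A move of the standard state from 1 atm to 1 M changes neither free-energy barrier: one species goes in and one saddle point comes out in each reaction. The low modes' treatment after Grimme moves the first reaction's barrier by +0.1 and the second's by 0.0 kcal/mol in the last step, apart from the standard state.

Return to what travels in each drawing: in the first reaction a single atom crosses from oxygen to carbon, and in the second a methyl group crosses from nitrogen to carbon. Side by side, in the first reaction a hydrogen is among the atoms whose bonds form or break, in the second reaction none is; both start from one molecule and end as one; the two are paired because their electronic barriers lie within 5.0 kcal/mol, their heavy atoms within three, they share no molecule and are not of one class.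

In electronic energy the first reaction's barrier is the higher by 4.7 kcal/mol, in free energy (low modes after Grimme, 1 M) by 2.9 kcal/mol: the gap has shrunk by 1.8 kcal/mol. Zero-point energy gives -1.8, the step to enthalpy -0.2, the step to free energy +0.1 and the last step +0.1 kcal/mol to the first reaction's barrier less the second's: in sum -1.8 kcal/mol, from +4.7 kcal/mol in electronic energy to +2.9 kcal/mol in free energy (low modes after Grimme, 1 M); a plus raises the first reaction's barrier against the second's. Of the four steps zero-point energy moves the gap most; in 74 of every 100 pairs of this kind (a hydrogen at the changing bonds in one reaction alone; both from one molecule to one) drawn as this one is, computed alike, in which one step leads at all, the same step leads. With zero-point energy the first reaction's barrier changes by -4.5 and the second reaction's by -2.7 kcal/mol: the lower step, by 1.8 kcal/mol, is the first reaction's.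

O1-H1 sits in the hydroxyl group that C9 carries, on one of the two fused three-membered rings. The first reaction has seven modes above 2,500 cm-1 in the reactant and six at the saddle point; the second has nine and nine; in both the first count equals the number of bonds to hydrogen atoms; O1-H1, the one bond to hydrogen that breaks in the first reaction, stands beside one such mode that is missing at its saddle point; the second reaction has no bond to hydrogen that breaks and keeps every such mode.

Taking the stretches of the bonds to hydrogen on one side and everything else on the other, the modes above 2,500 cm-1 move the first reaction's barrier by -5.6 and the second's by +0.6 kcal/mol: the first reaction's part is the lower by 6.2 kcal/mol; all other modes together move the first's by +1.1 and the second's by -3.3 kcal/mol.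

In this pair it is the first reaction that moves a hydrogen from one atom to another: the zero-point step is the lower where a hydrogen is among the atoms whose bonds form or break, as in 79 of 100 pairs of this kind; here every pair of the kind is counted, whichever step leads, and only the two zero-point steps are compared. The modes above 2,500 cm-1 are the stretches of the bonds to hydrogen; in the first reaction the hydrogen whose bond breaks has no such stretch at the saddle point, and that stretch's zero-point energy comes off the barrier; the modes above 2,500 cm-1 put 6.2 kcal/mol between the two zero-point steps, and all other modes together take back 4.4 kcal/mol of it.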